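`CCOC(=O)[C:5]1=[CH:4][C@H:1]2[CH2:2][CH2:7][C@@H:10]1[C:6](C#N)=[C:11]2C#N`

Which bonds have to be made and broken around C1, C2, C7 and C10 in `CCOC(=O)[C:5]1=[CH:4][C@H:1]2[CH2:2][CH2:7][C@@H:10]1[C:6](C#N)=[C:11]2C#N>>CCOC(=O)[c:5]1[cH:4][cH:1][c:11](C#N)[c:6](C#N)[cH:10]1.[CH2:2]=[CH2:7]`? The step drawn here, read from left to right, is a retro-Diels-Alder loss of an alkene from a bicyclooctadiene to an arene.

What is the reactant, `CCOC(=O)[C:5]1=[CH:4][C@H:1]2[CH2:2][CH2:7][C@@H:10]1[C:6](C#N)=[C:11]2C#N`? It is a bicyclic compound with three bridges between the bridgehead carbons C1 and C10, each of which carries one hydrogen. One bridge is made of the methylene carbons C2 and C7, joined by a single bond. The second runs through C4 and C5, the third through C11 and C6, and each of these two holds a carbon-carbon double bond.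

What sits at the reacting atoms? C5 carries the ethyl ester group, and C4 carries one hydrogen. C6 and C11 each carry a cyano group. C4 and C11 are bonded to C1, while C5 and C6 are bonded to C10. C2 and C7 carry hydrogens alone.

Which bonds are lost outright? C1-C2 and C10-C7 break, and each of them joins a bridgehead to a methylene carbon. C7-C2 rises to a double bond, and C2 and C7 leave as ethylene, `C=C`.

What becomes of the ring that stays? C1-C4, C1-C11, C5-C10 and C10-C6 are single as drawn in the reactant, and each gains double-bond character. C4-C5 and C6-C11 are double as drawn in the reactant, and they end up as bonds of the arene.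

What is new in `CCOC(=O)[c:5]1[cH:4][cH:1][c:11](C#N)[c:6](C#N)[cH:10]1`? The six carbons C1, C4, C5, C10, C6 and C11 now form a benzene ring, and the bridgeheads C1 and C10 each bear one hydrogen and two ring neighbours.

Counted from the reactant at its lowest located minimum: electronic energies, gas phase, geometries from B3LYP-D3(BJ)/def2-SVP throughout.

+3.1 kcal/mol: by so much this step's barrier moves from M06-2X/def2-TZVP, 33.5 kcal/mol, to ωB97M-V/def2-TZVP, 36.6 kcal/mol. Among the 112 steps of its class computed alike the median move is +3.2 kcal/mol; between +2.9 kcal/mol and +3.5 kcal/mol lie eight of ten: this step lies inside that span. For a next step of this class computed alike: add the class's median to the barrier at M06-2X/def2-TZVP and allow for 0.3 kcal/mol: in eight of ten or more of these steps the sum lay that near the barrier at ωB97M-V/def2-TZVP. This step's own sum, 36.7 kcal/mol, misses its barrier at ωB97M-V/def2-TZVP by 0.1 kcal/mol: within the allowance; taken as it is, the barrier at M06-2X/def2-TZVP misses that at ωB97M-V/def2-TZVP by 3.1 kcal/mol; this step is one of the 112 steps counted.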